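Start with what is drawn. One partner is `Cl[C:3]#[N+:1][O-:5]`: a chlorine on C3, then C3 bonded to N1, and N1 bonded to O5, with the formal positive charge on N1 and the negative one on O5. The other partner is `COC(=O)[C:6]#[C:7]C(F)(F)F`, an alkyne in which C6 carries the methyl ester group and C7 carries the trifluoromethyl group. The product is `COC(=O)[c:6]1[o:5][n:1][c:3](Cl)[c:7]1C(F)(F)F`, a five-membered ring with one oxygen and one nitrogen next to each other. In that ring the ester carbon C6 is attached to O5, and the carbon with the trifluoromethyl group, C7, is attached to the chlorine-bearing C3.

So two bonds form. C3-C7 is a new bond between carbons, and O5-C6 is a new bond between oxygen and carbon. The three bonds already present in the ring, C3-N1, N1-O5 and C7-C6, stay in place and are redrawn in the product. At the transition state the reacting atoms form a ring of five atoms.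

That leaves several things open for anyone who wants to picture this reaction. How long are the two new bonds near the start of the stretch in which the bonds change, and what does the energy look like there? Where on that stretch does the transition state lie? How high is the barrier? Does the path have a resting place on the way? And what do the two new bonds look like near the product end?

Two conventions come before any number: bond orders are Wiberg bond orders in the IAO basis, and energies are given in electronic energy at B3LYP-D3(BJ)/def2-SVP in the gas phase, unless something else is named, and a barrier is counted from the complex of the two partners.

Look at the two gaps that have to close, one at the chlorine end and one at the oxygen end of the three-atom partner. In the calculation, 2% into the stretch of the path in which the bonds change, the electronic energy at B3LYP-D3(BJ)/def2-SVP in the gas phase stands at 7.0 kcal/mol above the complex of the two partners; C3-C7 is 2.56 Å long (bond order 0.07), O5-C6 is 2.55 Å long (0.06).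

The next thing to locate is the top of the hill. On this path the transition state lies at 23% of the stretch of the path in which the bonds change, and judged by how far the bond changes have come, the transition state is early. The computed climb to that point is a barrier of 9.5 kcal/mol in electronic energy above the complex of the two partners at B3LYP-D3(BJ)/def2-SVP in the gas phase. Single-point energies on the same geometries give a barrier of 12.1 kcal/mol in electronic energy above the complex of the two partners at ωB97M-V/def2-TZVP//B3LYP-D3(BJ)/def2-SVP in the gas phase.

As for a resting place, the path runs in one stage. For each new bond there is a marker of its progress: C3-C7 reaches half of its change at 48% of the stretch of the path in which the bonds change, and O5-C6 reaches half of its change at 60% of that stretch.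

What remains is the product end, where the same two distances and the energy are the things to check. There, 97% into the stretch of the path in which the bonds change, the electronic energy at B3LYP-D3(BJ)/def2-SVP in the gas phase stands at 61.3 kcal/mol below the complex of the two partners; C3-C7 is 1.50 Å long (bond order 1.14), O5-C6 is 1.44 Å long (1.07).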